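I make molecules for a living, so I start from the drawing. At the reactant end of the path stands the anion `CC(=O)OC[C@:1](C(C)C)([C:9](=[O:6])[O-:5])[N+:4](=O)[O-]`. C1 is a stereocentre with four different neighbours: a methylene carbon that carries an acetate ester, an isopropyl group, the nitrogen N4 of a nitro group, and the carboxylate carbon C9. The methylene carbon is joined to the ester oxygen, and the carbonyl carbon of that ester bears a methyl group. C9 has a double bond to O6 and a single bond to O5, and the negative charge of that group is drawn on O5. N4 carries a plus charge, with a minus on one of its own oxygens, so the nitro group is neutral overall.

The reaction as drawn is `CC(=O)OC[C@:1](C(C)C)([C:9](=[O:6])[O-:5])[N+:4](=O)[O-]>>CC(=O)OC[C:1](C(C)C)=[N+:4]([O-])[O-].[C:9](=[O:6])=[O:5]`. As drawn, from left to right, this step is a loss of carbon dioxide from a nitroacetate anion.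

One bond breaks, C9-C1, and none forms. C9 leaves with both of its oxygens, O5 and O6. In the drawing, O5-C9 rises to a double bond, C1-N4 rises to a double bond and the double bond from N4 to one of its oxygens drops to a single bond, while the acetate ester and the isopropyl group stay where they are. On the right-hand side the two oxygens on N4 each carry a minus, and C1 has three neighbours.

Two conventions, then the path. For the bonds, by bond order is meant the Wiberg bond order in the IAO basis, by charge the IAO charge. For the energies, unless something else is named, an energy here is an electronic energy at B3LYP-D3(BJ)/ma-def2-SVP (with p functions on hydrogen) in a conductor-like polarizable continuum model of water and a barrier is counted from the minimum at the reactant end of the path; the geometries were optimised in that medium too.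

The bond to watch is C9-C1: how long is it partway along, and where does the energy stand there? At 50% of the stretch of the path in which the bonds change, the electronic energy at B3LYP-D3(BJ)/ma-def2-SVP (with p functions on hydrogen) in a conductor-like polarizable continuum model of water is 9.9 kcal/mol above the minimum at the reactant end of the path, with C9-C1 at 2.06 Å (bond order 0.44).

Where does the transition state lie? 68% of the stretch of the path in which the bonds change lies before the transition state. Judged by how far the bond change has come at the transition state, 72% (under 40% early, over 60% late), the transition state is late; the per cent of the stretch says where it lies on the way, which is another measure. Along the path the bonds change in one stage.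

How high is the pass that C9 has to cross? The climb comes out as an 11.2 kcal/mol barrier in electronic energy above the minimum at the reactant end of the path at B3LYP-D3(BJ)/ma-def2-SVP (with p functions on hydrogen) in a conductor-like polarizable continuum model of water. Beside it stands a 15.5 kcal/mol barrier in electronic energy above the minimum at the reactant end of the path at ωB97M-V/def2-TZVP//B3LYP-D3(BJ)/ma-def2-SVP (with p functions on hydrogen) in a conductor-like polarizable continuum model of water.

What is left of C9-C1 beyond the transition state? At 98% of the stretch of the path in which the bonds change, the electronic energy at B3LYP-D3(BJ)/ma-def2-SVP (with p functions on hydrogen) in a conductor-like polarizable continuum model of water is 9.0 kcal/mol above the minimum at the reactant end of the path, with C9-C1 at 2.61 Å (bond order 0.05). From the point at 98% of that stretch the energy has 2.9 kcal/mol yet to fall to the minimum at the product end of the path. The step as a whole has a reaction energy that comes to 6.1 kcal/mol in electronic energy between the minima at the two ends of the path at B3LYP-D3(BJ)/ma-def2-SVP (with p functions on hydrogen) in a conductor-like polarizable continuum model of water.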